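`C/C(N)=[N+:6](/[O-:9])[CH3:2]`

A methyl group, C2, and an oxygen, O9, sit side by side on the nitrogen N6 in the step `C/C(N)=[N+:6](/[O-:9])[CH3:2]>>C/C(N)=[N:6]/[O:9][CH3:2]`. The steps classed with this one are steps that start from one molecule, taken from a public data set and computed anew; they share one pattern of bonds with it: a carbon-oxygen bond forms and a carbon-nitrogen bond breaks. The sorting looks at the changing bonds and at which of them share an atom, at nothing beyond in the molecule; the members hold up to 10 non-hydrogen atoms. The reactant `C/C(N)=[N+:6](/[O-:9])[CH3:2]` is an open chain. N6 carries the formal positive charge, and O9, bonded to N6 and to no other atom, carries the formal negative charge. N6 is joined by a double bond to a carbon that bears a methyl group and an amino group. C2 is a methyl carbon with three hydrogens, and N6 is its one neighbour among the non-hydrogen atoms. N6 and O9 are directly bonded, so the atom that C2 leaves and the atom that C2 joins are neighbours. Two bonds change, and C2 is the atom they share: C2-O9 forms and C2-N6 breaks. The reacting set is these three atoms, C2, N6 and O9. In the product `C/C(N)=[N:6]/[O:9][CH3:2]`, O9 bears C2 as well as N6 and has no formal charge; N6 bears no methyl group and has no formal charge either. Both barriers count from the minimum at the reactant end of the path, at B3LYP-D3(BJ)/def2-SVP in the gas phase, with geometries and harmonic frequencies of that level; in this class one molecule passes through the saddle point. Vibrations keep half a quantum each even at absolute zero: the zero-point energy; its change on the way to the saddle point goes into the barrier. For this step the calculation gives 68.9 kcal/mol in electronic energy and 66.8 kcal/mol with zero-point energy: its correction is -2.1 kcal/mol. Among 137 steps of this class the correction runs from -2.7 kcal/mol to -0.9 kcal/mol in four cases of five, with -2.1 kcal/mol as its median; the step told here lies inside that range. With only the electronic barrier of a further step in hand: take off 2.1 kcal/mol, keep 1.2 kcal/mol as margin; at least four of five counted steps lay inside. Applied here the rule yields 66.8 kcal/mol, the calculation 66.8 kcal/mol; that leaves 0.0 kcal/mol, which is inside the margin.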